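How high is the barrier of the step `COC(OC)[CH2:9][OH:6].COC[N:8]=[CH2:2]>>COC(OC)[CH:9]=[O:6].COC[NH:8][CH3:2]`, how long are the changing bonds at its transition state, and what does that transition state look like?

The forecaster reasoned that H6 would move as a proton from O6 to N8 and that H9 would move as a hydride from C9 to C2. It reasoned that both hydrogens would travel in one concerted event.

The step drawn here, read from left to right, is an uncatalysed transfer of two hydrogens from an alcohol to an imine. Partner A is `COC([CH2:9][OH:6])OC`, which bears H6, H9, O6 and C9, and partner B is `[CH2:2]=[N:8]COC`, which bears C2 and N8. On the right stand the aldehyde `COC([CH:9]=[O:6])OC` and the secondary amine `[CH3:2][NH:8]COC`. C9 bears H9 and the hydroxyl group and is bonded to the acetal carbon with its two methoxy groups. C2 is a terminal methylene doubly bonded to N8, and N8 carries the methoxymethyl group. Two bonds form, H9-C2 and H6-N8, and two break, H9-C9 and O6-H6. C9-O6 rises to a double bond and C2-N8 drops to a single bond.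

The forecaster argued that the alcohol would have to act as hydride donor with no catalyst to help. It judged that task to be demanding. The forecaster thought that the terminal methylene at C2 would remain an accessible hydride acceptor and that N8 would be a reasonably basic proton acceptor. It reasoned that one carbon-hydrogen bond and one oxygen-hydrogen bond would be traded for one carbon-hydrogen bond and one nitrogen-hydrogen bond, and that a carbonyl would replace an imine. The forecaster concluded that the exchange would be close to thermoneutral and that the transition state should be central. It expected the proton transfer to the basic nitrogen to run a little ahead of the hydride transfer. The distance from H6 to N8 should therefore be shorter than the distance from H9 to C2. The forecaster reasoned that a concerted transfer in the gas phase would carry an intrinsic cost. It expected a further cost in entropy from drawing two molecules into a tight cyclic arrangement. Both costs should enter the free-energy barrier counted from the separated molecules.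

The calculation locates a saddle point with a single imaginary frequency of 1046i cm-1, and along the path the bonds change in one stage. The bonds that break give the starting lengths, with H9-C9 at 1.11 Å at the reactant end of the path and O6-H6 at 0.98 Å. At the saddle point the optimised structure has H9-C9 at 1.24 Å at the transition state and O6-H6 at 1.35 Å. The forming bonds have their reference in the products, with H9-C2 at 1.11 Å at the product end of the path and H6-N8 at 1.02 Å. The saddle point itself has H9-C2 at 1.55 Å at the transition state; the forecast of 1.45 Å for H9-C2 turned out 0.10 Å too short, which counts as a hit. For the other forming bond the structure has H6-N8 at 1.16 Å. The forecast of 1.30 Å for H6-N8 turned out 0.14 Å too long.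

Lengths alone leave open how far each bond has changed, and bond orders come in here: the charges are IAO charges and the bond orders are of Wiberg's kind, in the IAO basis, at B3LYP-D3(BJ)/def2-SVP. The bond order of H6-N8 at the transition state, 0.59, is larger than that of H9-C2, 0.30. The bond order of O6-H6 at the transition state, 0.31, is smaller than that of H9-C9, 0.62. Around H9, H9-C2 stands at 32% of its change in bond order at the transition state, and H9-C9 stands at 34% of its change in bond order. Around H6, H6-N8 stands at 60% of its change in bond order, and O6-H6 stands at 61% of its change in bond order. On average the four forming and breaking bonds stand at 47% of their change in bond order, and the structure has a synchronicity of 0.80 at the transition state. The blind forecast that the transition state would be central holds: this is a central transition state.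

What remains is the energy. For these figures, here the level is ωB97M-V/def2-TZVP//B3LYP-D3(BJ)/def2-SVP in the gas phase, energies are told in free energy (low modes after Grimme, 1 atm) and a barrier is measured from the separated molecules, save where something else is named. Across the whole step the calculation has a -5.5 kcal/mol reaction energy between the separate, relaxed molecules of the two sides, in free energy (low modes after Grimme, 1 atm) at ωB97M-V/def2-TZVP//B3LYP-D3(BJ)/def2-SVP in the gas phase. How much does each partner pay to reach the shape of the saddle point, and how much comes back? The 58.4 kcal/mol of electronic energy to distort partner A, the 11.7 kcal/mol of electronic energy to distort partner B and the electronic interaction energy of -53.1 kcal/mol between them add up to the barrier of 17.0 kcal/mol in electronic energy above the separated molecules at B3LYP-D3(BJ)/def2-SVP in the gas phase. Turning to the free-energy barrier, level after level on the same structures (the saddle point and the minima on both sides, from B3LYP-D3(BJ)/def2-SVP), the barrier in free energy (low modes after Grimme, 1 atm) above the separated molecules in the gas phase reads 29.2 kcal/mol at B3LYP-D3(BJ)/def2-SVP, 40.8 kcal/mol at M06-2X/6-311+G(d,p), 34.4 kcal/mol at PBE0-D3(BJ)/def2-TZVP, 33.7 kcal/mol at ωB97X-D/def2-SVP and 41.2 kcal/mol at ωB97M-V/def2-TZVP. The blind forecast of 41.0 kcal/mol for the barrier in free energy (low modes after Grimme, 1 atm) above the separated molecules at ωB97M-V/def2-TZVP//B3LYP-D3(BJ)/def2-SVP in the gas phase turned out 0.2 kcal/mol too low, which counts as a hit.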